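The forecaster had only the drawn structures, the bonds that change, and the level and medium of the calculation in view; no energy, no length and no charge from the calculation itself. The structures are quickly read. Partner A is `C/[CH:7]=[CH:8]\N`, which bears C7 and C8, and partner B is `N[CH:9]=[O:6]`, which bears O6 and C9. In the product `C[CH:7]1[C@H:9](N)[O:6][C@H:8]1N` these four atoms make up a four-membered ring with one oxygen in it. Two new bonds are needed for that: C7-C9 forms, and C8-O6 forms. C8-C7 drops to a single bond, and C9-O6 drops to a single bond as well. C8 carries an amino group, C7 a methyl group, and C9 an amino group of its own.

From this the forecaster reasoned that the amino group on C8 pushes electron density onto C7, so that C7 would be the attacking end. It reasoned that C9 would be the end that accepts the attack, and that the nitrogen on C9 would blunt its appetite. The forecaster expected the carbon-carbon bond to be made ahead of the carbon-oxygen bond, with positive charge building at C8 and negative charge at O6. The first contact should therefore be short at the transition state, and the second should still be long. On the barrier the forecaster argued that a weak acceptor and a four-centre closure with scant orbital help would make the climb costly. It thought that the amino groups would ease the climb somewhat, and that the gas phase would offer nothing to steady the separating charges. With one bond largely made and the other still distant, the forecaster judged that the transition state would sit midway along the overall change.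

Now to the calculation, geometry first. The reacting atoms form a ring of four at the saddle point, and the path has a single stage. The calculation gives 1.68 Å for C7-C9 and 2.38 Å for C8-O6 at the transition state. For reference, the finished ring has C7-C9 at 1.54 Å at the product end of the path and C8-O6 at 1.46 Å. To say how far each bond has come one needs a yardstick: by bond order is meant the Wiberg bond order in the IAO basis, by charge the IAO charge, at B3LYP-D3(BJ)/def2-SVP. By that yardstick C7-C9 stands at 74% of its change in bond order at the transition state, while C8-O6 stands at 14% of its change in bond order. The calculation also finds that on average the two forming bonds stand at 44% of their change in bond order. Charge moves between the two molecules on the way: partner A has given up 0.58 e of charge at the transition state. Within the ring the calculation puts 0.19 e on C8 at the transition state and -0.73 e on O6.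

The height of the climb comes next, and a word on conventions is due: what follows is electronic energy at ωB97M-V/def2-TZVP on geometries from B3LYP-D3(BJ)/def2-SVP in the gas phase wherever nothing else is named, with each barrier counted from the separated molecules. The calculation gives a barrier of 40.5 kcal/mol in electronic energy above the separated molecules at ωB97M-V/def2-TZVP//B3LYP-D3(BJ)/def2-SVP in the gas phase. Splitting the climb into its parts, the 19.6 kcal/mol of electronic energy to distort partner A, the 40.2 kcal/mol of electronic energy to distort partner B and the electronic interaction energy of -16.3 kcal/mol between them add up to the barrier of 43.5 kcal/mol in electronic energy above the separated molecules at B3LYP-D3(BJ)/def2-SVP in the gas phase.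

That leaves the guesses, taken one at a time. On the carbon-carbon contact, the blind forecast of 1.98 Å for C7-C9 at the transition state came out 0.30 Å too long. On the carbon-oxygen contact, the forecast of 2.40 Å for C8-O6 came out 0.02 Å too long, which counts as a hit. On where the saddle point lies along the change, the blind forecast that the transition state would be central holds: the saddle point is central. On the height, the blind forecast of 36.0 kcal/mol for the barrier in electronic energy above the separated molecules at ωB97M-V/def2-TZVP//B3LYP-D3(BJ)/def2-SVP in the gas phase came out 4.5 kcal/mol too low.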